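The reactant side shows a three-membered carbon ring that carries a methylene group outside the ring on one carbon and, on the neighbouring ring carbon, an amine nitrogen tied to a nitroso group. The whole change is `C=[C:3]1C[CH:5]1[NH:2][N:6]=[O:1]>>C=[C:3]1C[CH-:5][NH+:2]=[N:6][O:1]1`. As drawn, C3-O1 forms and C5-C3 breaks, and the product is a six-membered ring holding the oxygen and both nitrogens.

The Wiberg bond orders (IAO basis, at B3LYP-D3(BJ)/def2-SVP) of the bonds that change, each at the reactant end of the path, at the transition state and at the product end: C3-O1 0.02, 0.65, 1.02; C5-C3 0.98, 0.62, 0.01; C5-N2 0.98, 1.13, 1.40; N6-O1 1.66, 1.28, 0.99. As drawn, N2-N6 also changes, from a single to a double bond.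

C3-O1 joins the nitroso oxygen to the ring carbon that bears the methylene group, and C5-C3 is the ring bond from that carbon to the carbon holding the amine nitrogen; in the calculation, among the bonds that form or break the one furthest along at the transition state is C3-O1, which forms, at 63% of its change in bond order; the one least far along is C5-C3, which breaks, at 37%.

Again reactant end, transition state, product end of the path: the labelled atoms' IAO charges, at B3LYP-D3(BJ)/def2-SVP, in e: C5 -0.06, -0.10, -0.19; C3 0.02, 0.15, 0.19; O1 -0.36, -0.24, -0.24; N6 0.12, -0.01, -0.16; N2 -0.18, -0.11, -0.01.

N6 is the nitroso nitrogen, placed between the amine nitrogen N2 and the oxygen O1, and the largest shift toward negative charge among the labelled atoms on the way to the transition state is N6's: 0.13 e. C3 is the ring carbon with the double bond to the outside methylene group, and O1 is the terminal oxygen of the nitroso group. The computed charges show that among the labelled atoms C3 and O1 have become more positive on the way to the transition state, by 0.13 e and 0.12 e, more than any other. Signs left aside, there is less charge on the labelled atoms at the transition state than at the reactant end of the path or at the product end. The Wiberg orders of an atom's own changing bonds, summed at the reactant end of the path, then at the transition state, then at the product end: C3 (C3-O1 and C5-C3): 1.00, 1.27, 1.03, with its highest value at the transition state; O1 (C3-O1 and N6-O1): 1.68, 1.93, 2.01, with a value at the transition state that is neither its lowest nor its highest by as much as 0.10.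

For opening the three-membered ring and closing the oxygen onto C3 in the same step, the calculation gives a 38.1 kcal/mol barrier in electronic energy above the minimum at the reactant end of the path at ωB97M-V/def2-TZVP//B3LYP-D3(BJ)/def2-SVP in the gas phase.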